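`C[S@:5](=[O:1])[CH2:3][CH2:8]C(=O)c1ccccc1>>C[S:5][OH:1].O=C(c1ccccc1)[CH:8]=[CH2:3]`

`C[S@:5](=[O:1])[CH2:3][CH2:8]C(F)(F)F>>C[S:5][OH:1].FC(F)(F)[CH:8]=[CH2:3]`

The two reactions drawn here belong to one class: read from left to right, each is a sulfoxide syn elimination.

One group separates the two structures: the 3-oxo-3-phenylpropyl member carries a benzoyl group on C8, a carbonyl carbon with a phenyl ring on it, and the 3,3,3-trifluoropropyl member carries a trifluoromethyl group there. The rest of the two reactants is drawn alike. Each reactant is a sulfoxide: S5 bears a methyl group, the oxygen O1 and a two-carbon chain that starts at the methylene carbon C3 and runs on to C8. C8 also holds the hydrogen H8. In both members one bond forms and two break. H8-O1 forms. H8-C8 breaks. C3-S5 breaks. C8-C3 rises to a double bond, and S5-O1 drops to a single bond. The changed group stands directly on a reacting atom, C8, which gives up H8 and ends as one carbon of the new double bond. Two products leave in each member. One is methanesulfenic acid, with S5 bonded to the methyl group and to O1, and with the former H8 now on O1. The other is an alkene: phenyl vinyl ketone from the 3-oxo-3-phenylpropyl member, 3,3,3-trifluoropropene from the 3,3,3-trifluoropropyl member.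

The numbers compared are electronic energies at B3LYP-D3(BJ)/def2-SVP; a gap is called only where it is larger than 1.0 kcal/mol; each structure is the one optimised in the gas phase, and the solvent model is laid on it by a single point; for either member a barrier is the height above the reactant at its lowest located minimum.

For the 3-oxo-3-phenylpropyl member the barrier in the gas phase is 15.5 kcal/mol, for the 3,3,3-trifluoropropyl member it is 22.9 kcal/mol; between the two lies a gap of 7.4 kcal/mol, the 3-oxo-3-phenylpropyl member being the lower.

In a conductor-like polarizable continuum model of acetonitrile the barrier is 17.5 kcal/mol for the 3-oxo-3-phenylpropyl member and 25.0 kcal/mol for the 3,3,3-trifluoropropyl member, a gap of 7.5 kcal/mol with the 3-oxo-3-phenylpropyl member as the lower.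

Set against the gas phase, the conductor-like model of acetonitrile moves the 3-oxo-3-phenylpropyl member's barrier by +2.0 kcal/mol and the 3,3,3-trifluoropropyl member's by +2.1 kcal/mol; the gap between the two, counted as the 3,3,3-trifluoropropyl member's barrier less the 3-oxo-3-phenylpropyl member's, changes from +7.4 kcal/mol to +7.5 kcal/mol, by 0.1 kcal/mol.

With 74 pairs of 69 reactions of this class counted, by size, the median move is 1.8 kcal/mol for a barrier and 0.5 kcal/mol for a gap, and eight gaps of ten move by 1.5 kcal/mol or less; counted over the 59 pairs whose gap is called in the gas phase: the same order in the conductor-like model of acetonitrile in 53, the other order in 2, too close to call in 4; this pair is one of those counted.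

Turning to a further pair of the class, the gap in the gas phase stands for the gap in the conductor-like model of acetonitrile, give or take 1.5 kcal/mol in eight cases of ten; a single barrier is another matter: its median move, 1.8 kcal/mol, is at least twice the gap's, 0.5 kcal/mol; none of these numbers says how accurate the continuum model is.

This pair's gap moves by 0.1 kcal/mol, within the 1.5 kcal/mol that eight of ten keep; and the order stands: the lower barrier is the 3-oxo-3-phenylpropyl member's in the gas phase and in the conductor-like model of acetonitrile.

How often such an estimate holds was counted on some computed cases of the class; for further cases it may hold less often.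

Oxidised sulfur needs a larger basis than def2-SVP. With the geometries unchanged, a better level, ωB97M-V/def2-TZVP, gives gas-phase barriers of 24.7 kcal/mol for the 3-oxo-3-phenylpropyl member and 33.9 kcal/mol for the 3,3,3-trifluoropropyl member.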